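In the step in front of you, which bond has come further at the transition state, the one being made or the one being broken? Here is the reaction: `C[C:3](=[CH2:9])[CH2:2][O:4][S@:7](=O)c1ccc([N+](=O)[O-])cc1>>C[C:3]([CH2:9][S:7](=O)(c1ccc([N+](=O)[O-])cc1)=[O:4])=[CH2:2]`. As drawn, from left to right, this step is a [2,3] rearrangement of an allyl sulfinate to an allyl sulfone.

Read the left side with me. C9 is the methylene end of a double bond to C3, and C3 also carries a methyl group and C2. C2 is joined to O4, and O4 to S7. The sulfur bears another oxygen and a benzene ring with a nitro group opposite the sulfur. Now look at the right side. C9-S7 forms and C2-O4 breaks. C3-C2 rises to a double bond, C9-C3 drops to a single bond, and O4-S7 rises to a double bond.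

Does an intermediate separate these changes, or do you cross in one passage? In the calculation, the path has a single stage, and at the transition state the reacting atoms form a ring of five atoms.

So what does that structure look like? Bond orders are Wiberg bond orders in the IAO basis and charges are IAO charges, at B3LYP-D3(BJ)/def2-SVP. The optimised structure has lengths of 2.54 Å for C9-S7 and 2.09 Å for C2-O4 at the transition state. Set these beside C2-O4 at 1.44 Å at the reactant end of the path and C9-S7 at 1.84 Å at the product end of the path. How far has each bond come? C9-S7 has made 28% of its change in bond order at the transition state, and C2-O4 has made 63% of its change in bond order. As for the sequence, along the path C9-S7 lags behind C2-O4. And where does the structure lie between the two ends? Here the saddle point is central.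

What happens to the oxygen that is parting from C2? Compare its charges: the calculation has O4 with a charge of -0.57 e at the reactant end of the path and O4 with a charge of -0.75 e at the transition state. And what motion carries you across the saddle? You find a single imaginary frequency of 317i cm-1, and of the stretching of the two forming and breaking bonds in the imaginary mode, C2-O4 makes up 82%.

Now, how high is the climb? Unless something else is named, an energy here is a free energy (harmonic, 1 atm) at ωB97M-V/def2-TZVP on geometries from B3LYP-D3(BJ)/def2-SVP in the gas phase and a barrier is counted from the minimum at the reactant end of the path. The calculation gives a barrier of 35.9 kcal/mol at ωB97M-V/def2-TZVP//B3LYP-D3(BJ)/def2-SVP in the gas phase, in free energy (harmonic, 1 atm), above the minimum at the reactant end of the path. And where do you end up? The step closes with a -9.9 kcal/mol reaction energy at ωB97M-V/def2-TZVP//B3LYP-D3(BJ)/def2-SVP in the gas phase, in free energy (harmonic, 1 atm), between the minima at the two ends of the path.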